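Which number should I quote as the barrier for `C(F)(F)(F)c1n2CC[N:8](Cc2nn1)[C@H]1CC[C@](CN)(c2cccc(c2)Cl)CC1.[CH3:9][Cl:1]>>NC[C@]1(c2cccc(Cl)c2)CC[C@H]([N@+:8]2([CH3:9])CCn3c(nnc3C(F)(F)F)C2)CC1.[Cl-:1]`?

Begin with the bonds: N8-C9 forms and C9-Cl1 breaks. In the reactants N8 carries three carbon neighbours. In the products it carries C9 as a fourth, along with a formal positive charge, and Cl1 stands alone as chloride.

The drawing shows a substitution of halide by a tertiary amine.

Between those two sides lies one saddle point, and that leaves three open questions. How high is it? Does its height depend on the kind of energy we quote? From where do we count it?

One convention comes first: the measure is gas-phase electronic energy, from the separated molecules, if nothing else is said. The neural network potential OrbMol v2 yielded both energies and geometries.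

For the height, the calculation finds a barrier of 33.9 kcal/mol, in electronic energy, above the isolated molecules. The path was traced from a single initial conformer.

Now take the kind of energy. The free energy used here treats low modes after Grimme: each vibration's entropy lies between that of a harmonic oscillator and that of a free rotor, the softer the vibration, the closer to the rotor, while zero-point energy and enthalpy stay harmonic. Free energy (low modes treated after Grimme, 298 K, 1 atm) instead of electronic energy raises the barrier from the separate molecules by 13.9 kcal/mol. The same saddle point appears with a barrier of 47.8 kcal/mol, in free energy, above the separate molecules.

Next comes the zero of the count. Two partners offer two possible zeros: the molecules apart, or the two of them held as one pair. How far apart do those zeros lie? Counting from the partners' complex instead of the isolated molecules adds 6.7 kcal/mol to the electronic barrier. For this saddle point, the second zero gives a barrier of 40.6 kcal/mol, in electronic energy, above the two partners' complex. Turning to free energy once more, the calculation shows a barrier of 42.7 kcal/mol, in free energy, above the partners' complex. The potential imitates ωB97M-V in def2-TZVPD.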